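`C/[C:9](O)=[C:3](/N)[C:2](=[O:7])[NH2:4]`

Start with what you have on the reacting atoms: C9 carries a methyl group and a hydroxyl group, C3 carries an amino group, and C2 is the carbonyl carbon of a primary amide, bearing O7 and the amide nitrogen N4. Here is the step as drawn: `C/[C:9](O)=[C:3](/N)[C:2](=[O:7])[NH2:4]>>C[C:9](O)([C:3](N)=[C:2]=[O:7])[NH2:4]`. The steps classed with this one are steps that start from one molecule, taken from two public data sets and computed anew; they share one pattern of bonds with it: a carbon-nitrogen bond forms, a carbon-nitrogen bond breaks, a carbon-carbon single bond becomes a double bond and a carbon-carbon double bond becomes a single bond. In the steps of one class the same bonds change and the same ones share an atom; the members have at most 9 non-hydrogen atoms. What is the reactant, then? C9 and C3 share the carbon-carbon double bond, which makes this molecule an enol and an enamine in one. Which bonds change at the nitrogen? The C2-N4 bond breaks and the C9-N4 bond forms, and you can see that N4 has passed from the carbonyl carbon to the far end of the double bond. What happens along the carbon chain? C3-C9 drops to a single bond, and C2-C3 rises to a double bond. Where are the reacting atoms at the saddle point? C9, C3, C2 and N4 form a ring of four atoms there, and O7 lies outside it. And the product? It is a ketene: C2 now bears just C3 and O7, in two cumulated double bonds, and C9, a saturated carbon, bears its methyl group, its hydroxyl group and N4. B3LYP-D3(BJ)/def2-SVP, gas phase, for energies, geometries and harmonic frequencies alike; in this class one molecule passes through the saddle point, and both barriers count from the minimum at the reactant end of the path. The energy that vibrations keep at absolute zero, the zero-point energy, differs between starting point and saddle point: that difference is added to the electronic barrier. This step's barrier goes from 53.5 kcal/mol in electronic energy to 52.4 kcal/mol with zero-point energy: by -1.1 kcal/mol. The class is counted over 165 steps: their median correction is -1.8 kcal/mol, and four in five of them fall between -2.9 kcal/mol and -1.1 kcal/mol; the step told here lies at the upper end of that range. With only the electronic barrier of a further step in hand: take off 1.8 kcal/mol, keep 1.1 kcal/mol as margin; at least four of five counted steps lay inside. 53.5 kcal/mol less 1.8 kcal/mol leaves 51.7 kcal/mol; computed: 52.4 kcal/mol; the gap, 0.7 kcal/mol, lies inside the margin.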